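`C[Si](C)(C)O[C:9]1=[CH:8][CH2:7]C[CH2:1]1`

H7-H1 forms, H7-C7 breaks and C1-H1 breaks in this reaction: `C[Si](C)(C)O[C:9]1=[CH:8][CH2:7]C[CH2:1]1>>C[Si](C)(C)O[C:9]1=[CH:1]C[CH:7]=[CH:8]1.[H][H]`. As drawn, from left to right, this step is a loss of dihydrogen from a five-membered ring (a 1,4-elimination across the ring).

The starting material, `C[Si](C)(C)O[C:9]1=[CH:8][CH2:7]C[CH2:1]1`, is the trimethylsilyl enol ether of cyclopentanone. Its five-membered ring is made of C9, C8, C7, C1 and one unlabelled methylene carbon, which links C7 to C1 and takes no part in the bond changes. C9 carries the oxygen of the trimethylsiloxy group and has no hydrogen of its own. A double bond joins C9 to C8, and C8 bears one hydrogen. C7 stands next to C8 and carries H7 and one further hydrogen. C1 stands next to C9 and carries H1 and one further hydrogen. The two hydrogens that leave therefore sit on the two ring carbons on either side of the unlabelled methylene carbon. The trimethylsilyl group and its oxygen are the same on both sides of the arrow.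

H7 and H1 leave as a separate molecule, `[H][H]`. In the ring, C7-C8 rises to a double bond, C9-C1 rises to a double bond, and C8-C9 drops to a single bond. The ring product, `C[Si](C)(C)O[C:9]1=[CH:1]C[CH:7]=[CH:8]1`, is a cyclopentadiene with the trimethylsiloxy group on C9. Its two new double bonds are joined through C8-C9, and C7 and C1 now bear one hydrogen each.

Electronic energies in the gas phase, barriers from the reactant at its lowest located minimum; both levels on geometries from B3LYP-D3(BJ)/def2-SVP. -2.2 kcal/mol: by so much this step's barrier moves from B3LYP/def2-SVP, 64.3 kcal/mol, to B3LYP-D3(BJ)/def2-SVP, 62.1 kcal/mol. Over 149 steps of the class, computed alike, that change has a median of -1.5 kcal/mol; its middle eight tenths run from -2.1 kcal/mol to -0.9 kcal/mol: this step lies under the lower end of that span. Add the class's median to a barrier at B3LYP/def2-SVP: in eight of ten or more of these steps the sum lay within 0.6 kcal/mol of the barrier at B3LYP-D3(BJ)/def2-SVP; on a next step of the class allow for as much. For this step the sum did not come within the allowance: 62.8 kcal/mol, 0.7 kcal/mol from its barrier at B3LYP-D3(BJ)/def2-SVP.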